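A: Look first at what sits on the reacting atoms in the chloro member, `C[C@@H:5]1[C:9](=O)[O:4][CH2:8][CH:7]=[C:3]1Cl`. C5 carries a methyl group, C9 a carbonyl oxygen, C8 two hydrogens, C7 one hydrogen, and C3 the chlorine.

B: And the ring as a whole?

A: The reactant is a six-membered lactone with one double bond in the ring.

B: Which bonds go?

A: C5-C9 and C8-O4 break, and carbon dioxide, `O=[C:9]=[O:4]`, leaves. C5-C3 rises to a double bond, C7-C8 rises to a double bond, and C3-C7 drops to a single bond. O4-C9 gains double-bond character. What stays behind is the diene `C=C/C(Cl)=C\C`. Written out with its labels, the change is `C[C@@H:5]1[C:9](=O)[O:4][CH2:8][CH:7]=[C:3]1Cl>>C/[CH:5]=[C:3](/Cl)[CH:7]=[CH2:8].O=[C:9]=[O:4]`.

B: What differs from member to member?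

A: Only the group on C3. That atom is bonded to C5 and C7, and it stands in neither of the two bonds that break. Two members carry a halogen there: the chloro member and the fluoro member, `C[C@H:5]1[C:9](=O)[O:4][CH2:8][CH:7]=[C:3]1F`. Two carry a benzene ring, joined through one of its carbons: the phenyl member, `C[C@@H:5]1[C:9](=O)[O:4][CH2:8][CH:7]=[C:3]1c1ccccc1`, and the 4-methoxyphenyl member, `COc1ccc([C:3]2=[CH:7][CH2:8][O:4][C:9](=O)[C@@H:5]2C)cc1`, whose ring has a methoxy group para to C3. The remaining pair ties C3 to a carbon that belongs to no ring. In the trifluoromethyl member, `C[C@@H]1C(=O)OCC=C1C(F)(F)F`, that carbon bears three fluorines. In the methoxycarbonyl member, `COC(=O)C1=CCOC(=O)[C@@H]1C`, it is the carbonyl carbon of an ester group.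

B: What would one forecast from those drawings alone?

A: The forecaster pictured allyl-cation-like character spreading over C8, C7 and C3 as the carbon-oxygen bond at C8 loosened. It reasoned that a group on C3 able to donate into that charge should lower the barrier, and that a group that only withdraws should raise it. The forecaster reasoned that the 4-methoxyphenyl group would be best placed, since its ring would conjugate with the emerging diene and its para oxygen would push density toward C3. Plain phenyl should do the same without the extra donation, and it should sit just above. The forecaster thought that the lone pairs of chlorine would offset its pull through the bond, and that fluorine would withdraw more strongly, so chloro should come next and fluoro somewhat above it. The methoxycarbonyl group was expected to pull against that charge despite its conjugation, which should put it higher still. The forecaster reasoned that the trifluoromethyl group would offer no conjugation and would withdraw strongly, so it should give the highest barrier of all.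

B: How are the energies counted?

A: Barriers are counted from the reactant at its lowest located minimum; unless something else is named they are given in electronic energy, in the gas phase, at ωB97M-V/def2-TZVP//B3LYP-D3(BJ)/def2-SVP.

B: And the ordering of the six?

A: The blind forecast that the barriers would rise in the order the 4-methoxyphenyl member, the phenyl member, the chloro member, the fluoro member, the methoxycarbonyl member and the trifluoromethyl member does not hold: in rising order of the barrier in electronic energy above the reactant at its lowest located minimum at ωB97M-V/def2-TZVP//B3LYP-D3(BJ)/def2-SVP in the gas phase: the 4-methoxyphenyl member, 46.5 kcal/mol, and the fluoro member, 47.0 kcal/mol, and the phenyl member, 47.3 kcal/mol, about the same; the chloro member, 50.2 kcal/mol; the trifluoromethyl member, 54.1 kcal/mol, and the methoxycarbonyl member, 54.3 kcal/mol, about the same.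

B: How wide is the spread?

A: Across the six, the calculation finds a range of 7.8 kcal/mol between the lowest and the highest value of the barrier in electronic energy above the reactant at its lowest located minimum at ωB97M-V/def2-TZVP//B3LYP-D3(BJ)/def2-SVP in the gas phase in the series. Next to it stands a range of 6.8 kcal/mol between the lowest and the highest value of the barrier in electronic energy above the reactant at its lowest located minimum at B3LYP-D3(BJ)/def2-SVP in the gas phase in the series.

B: What does the reaction energy do across the series?

A: In rising order of the reaction energy in electronic energy between the separate, relaxed molecules of the two sides at ωB97M-V/def2-TZVP//B3LYP-D3(BJ)/def2-SVP in the gas phase: the fluoro member, 0.2 kcal/mol, and the chloro member, 1.1 kcal/mol, and the trifluoromethyl member, 1.2 kcal/mol, about the same; the phenyl member, 2.5 kcal/mol, and the 4-methoxyphenyl member, 2.8 kcal/mol, about the same; the methoxycarbonyl member, 4.2 kcal/mol.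

B: And pair by pair, reaction energy against barrier?

A: Among the six members, in four of the eight pairs that differ in both, the lower barrier in electronic energy above the reactant at its lowest located minimum at ωB97M-V/def2-TZVP//B3LYP-D3(BJ)/def2-SVP in the gas phase goes with the lower reaction energy between the separate, relaxed molecules of the two sides, in the other four with the higher: the two do not go one way together; in three further pairs the barrier differs though the reaction energy does not.

B: Turn to the transition state itself.

A: The charges are IAO charges and the bond orders are of Wiberg's kind, in the IAO basis, at B3LYP-D3(BJ)/def2-SVP. As for its position on the path, the transition state is central in all six members.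

B: How far have the breaking bonds come?

A: The two breaking bonds have made 53% of their change in bond order on average at the transition state of the chloro member, and the two breaking bonds have made 49% of their change in bond order on average at the transition state of the 4-methoxyphenyl member. For two of the others, the two breaking bonds have made 55% of their change in bond order on average at the transition state of the trifluoromethyl member, and the two breaking bonds have made 50% of their change in bond order on average at the transition state of the phenyl member.

B: Do the two bonds move evenly?

A: At the transition state of the chloro member, C5-C9 is less advanced than C8-O4, and at the transition state of the 4-methoxyphenyl member, C5-C9 is less advanced than C8-O4. The calculation assigns a synchronicity of 0.66 at the transition state of the chloro member, a synchronicity of 0.55 at the transition state of the 4-methoxyphenyl member and a synchronicity of 0.74 at the transition state of the trifluoromethyl member. For the other three it assigns a synchronicity of 0.59 at the transition state of the phenyl member, a synchronicity of 0.65 at the transition state of the fluoro member and a synchronicity of 0.71 at the transition state of the methoxycarbonyl member.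

B: And the distance at the oxygen end?

A: The optimised structures have a C8-O4 distance of 2.21 Å at the transition state of the chloro member, a C8-O4 distance of 2.24 Å at the transition state of the 4-methoxyphenyl member and a C8-O4 distance of 2.17 Å at the transition state of the trifluoromethyl member. The remaining three have a C8-O4 distance of 2.23 Å at the transition state of the phenyl member, a C8-O4 distance of 2.20 Å at the transition state of the fluoro member and a C8-O4 distance of 2.18 Å at the transition state of the methoxycarbonyl member.

B: Which atom's charge should we read across the members?

A: Take O4, the atom that ends up in carbon dioxide. The computed transition states have O4 with a charge of -0.43 e at the transition state of the chloro member, O4 with a charge of -0.46 e at the transition state of the 4-methoxyphenyl member and O4 with a charge of -0.41 e at the transition state of the trifluoromethyl member. Beside them stand O4 with a charge of -0.45 e at the transition state of the phenyl member, O4 with a charge of -0.44 e at the transition state of the fluoro member and O4 with a charge of -0.41 e at the transition state of the methoxycarbonyl member.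

B: Does the charge on O4 at the transition state go along with the barrier?

A: Among the six members, in every pair that differs in both, the lower barrier in electronic energy above the reactant at its lowest located minimum at ωB97M-V/def2-TZVP//B3LYP-D3(BJ)/def2-SVP in the gas phase goes with the more negative charge on O4 at the transition state; in four further pairs the barrier differs though that charge does not.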